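`C[C@H:6]1[CH2:3][C:2](c2ccncc2)=[N:8]1`

Start with the bonds. C3-C6 breaks, and no new bond forms between atoms that were apart. Three other bonds change their order as drawn: C3-C2 rises to a double bond, N8-C6 rises to a double bond, and C2-N8 drops to a single bond.

Where do these atoms sit? The starting structure, `C[C@H:6]1[CH2:3][C:2](c2ccncc2)=[N:8]1`, is a four-membered ring. Walk round it on your own drawing: N8 carries a double bond to C2, C2 is joined to C3, C3 to C6, and C6 back to N8. C6 holds the methyl group and a hydrogen, C2 holds the pyridine ring, and C3 is a methylene. Cut C3-C6 and the ring opens into a chain of C3, C2, N8 and C6, with a double bond at each end. Nothing changes in the methyl group or in the pyridine ring. With labels on the reacting atoms, the change runs `C[C@H:6]1[CH2:3][C:2](c2ccncc2)=[N:8]1>>C/[CH:6]=[N:8]\[C:2](c1ccncc1)=[CH2:3]` on one path, and on the other, drawn from the mirror-image form of the ring, it runs `C[C@@H:6]1[CH2:3][C:2](c2ccncc2)=[N:8]1>>C/[CH:6]=[N:8]/[C:2](c1ccncc1)=[CH2:3]`. The hand drawn is arbitrary: either enantiomer of the ring can take either path.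

So where is the fork? Both paths change the same four bonds, and you tell them apart by name. The Z-imine path ends at `[CH2:3]=[C:2](/[N:8]=[CH:6]\C)c1ccncc1`, the E-imine path at `[CH2:3]=[C:2](/[N:8]=[CH:6]/C)c1ccncc1`. In the Z-imine, the methyl group and C2 stand on the same side of the double bond between N8 and C6; in the E-imine they stand on opposite sides. C6 stops being a stereocentre on both paths.

You can read all that from the drawings. What they leave open are three questions. How long is C3-C6 at each transition state? How high is each barrier? And which path has the lower one?

One convention before we go on: by bond order is meant the Wiberg bond order in the IAO basis, by charge the IAO charge, at B3LYP-D3(BJ)/def2-SVP.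

Take the Z-imine path. You are pulling C3 away from C6 while the ring opens, and C3-C6 is the distance to watch. The optimised structure has C3-C6 measuring 2.16 Å at the Z-imine transition state. Now the E-imine path, with the same distance to watch. Its optimised structure has C3-C6 measuring 2.11 Å at the E-imine transition state.

How high do these two structures stand above the ring? Energies now. What follows is electronic energy at ωB97M-V/def2-TZVP on geometries from B3LYP-D3(BJ)/def2-SVP in the gas phase wherever nothing else is named, with each barrier counted from the reactant at its lowest located minimum. Set the two paths beside each other in the calculation, and from the Z-imine path to the E-imine path the barrier in electronic energy above the reactant at its lowest located minimum at ωB97M-V/def2-TZVP//B3LYP-D3(BJ)/def2-SVP in the gas phase goes down by 6.9 kcal/mol, from 41.5 kcal/mol to 34.6 kcal/mol. In the verdict of the calculation, the E-imine path is favoured over the Z-imine path, of the paths computed.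

What sets the two transition states apart? Go back to the bond that breaks, where C3-C6 at the Z-imine transition state, 2.16 Å, is longer than that bond at the E-imine transition state, 2.11 Å. And how far along the way from ring to chain do these structures stand? The transition state is central in both paths. What about the two carbons that part company? The two paths are about the same in the charge on C3 and the charge on C6, all at the transition state.

Next, the open chains set against the ring they came from. The reaction energy in electronic energy between the separate, relaxed molecules of the two sides at ωB97M-V/def2-TZVP//B3LYP-D3(BJ)/def2-SVP in the gas phase on the Z-imine path, 0.8 kcal/mol, is higher than that on the E-imine path, -1.7 kcal/mol.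

Does the comparison of the barriers change with the method behind the energy? The barrier in electronic energy above the reactant at its lowest located minimum at B3LYP-D3(BJ)/def2-SVP in the gas phase on the E-imine path, 31.9 kcal/mol, is lower than that on the Z-imine path, 38.1 kcal/mol.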